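Read as drawn, the two substrates carry the same groups on the atoms that become bonded. In `C[c:1]1[cH:2][c:7](O)[nH][c:8]1C` and in `C[c:8]1[nH][c:7](O)[cH:2][cH:1]1` alike, C7 bears the hydroxyl group and C8 a methyl group, and both carbons flank the ring nitrogen. The step is written `C[c:1]1[cH:2][c:7](O)[nH][c:8]1C>>C[C:1]1=[CH:2][C:7]2(O)N[C:8]12C` for the methyl member and `C[c:8]1[nH][c:7](O)[cH:2][cH:1]1>>C[C@@:8]12N[C@:7]1(O)[CH:2]=[CH:1]2` for the hydrogen member. A new bond C7-C8 forms, which places the nitrogen in a ring of three atoms fused to a ring of four carbons. The single point of variation is C1, which bears a methyl group in one member and a hydrogen in the other. C1 takes no part in the new bond. It is joined to C8, and in the product it is one end of the double bond of the four-membered ring.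

The forecaster reasoned that a methyl group on an emerging alkene carbon should stabilise it by electron donation. It reasoned that this donation would be felt at the transition state, which it pictured as lying near the product. Against this, the forecaster thought that the two methyl groups on adjacent ring carbons would be pressed closer together as the small ring closes. Neither effect was expected to be great, and the donation was expected to prevail by a slim margin.

For the energies that follow, the level is ωB97M-V/def2-TZVP//B3LYP-D3(BJ)/def2-SVP in the gas phase and the energies are given in electronic energy, unless something else is named; a barrier is counted from the minimum at the reactant end of the path. On the order of the two barriers, the blind forecast that the methyl member would have the lower barrier holds: the barrier in electronic energy above the minimum at the reactant end of the path at ωB97M-V/def2-TZVP//B3LYP-D3(BJ)/def2-SVP in the gas phase for the hydrogen member, 95.8 kcal/mol, is higher than that for the methyl member, 91.9 kcal/mol. For the difference the calculation gives that the barrier in electronic energy above the minimum at the reactant end of the path at ωB97M-V/def2-TZVP//B3LYP-D3(BJ)/def2-SVP in the gas phase of the methyl member lies 3.9 kcal/mol below that of the hydrogen member. On the size of that gap, the blind forecast of 1.2 kcal/mol for the gap by which the methyl member would lie below the other, both barriers taken in electronic energy above the minimum at the reactant end of the path at ωB97M-V/def2-TZVP//B3LYP-D3(BJ)/def2-SVP in the gas phase, came out 2.7 kcal/mol too small.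

The transition states can be set side by side once the terms are fixed: by bond order is meant the Wiberg bond order in the IAO basis, by charge the IAO charge, at B3LYP-D3(BJ)/def2-SVP. According to the calculation, the two members are about the same in the share of its change in bond order that C7-C8 has made and the charge on C7, all at the transition state. For the carbon next to the varied position the calculation gives a charge of -0.05 e on C8 at the transition state of the methyl member and a charge of -0.03 e on C8 at the transition state of the hydrogen member. As to where the step ends, the calculation gives that the reaction energy in electronic energy between the minima at the two ends of the path at ωB97M-V/def2-TZVP//B3LYP-D3(BJ)/def2-SVP in the gas phase for the hydrogen member, 73.1 kcal/mol, is higher than that for the methyl member, 69.3 kcal/mol. The geometry's own level offers a second view, with a 95.1 kcal/mol barrier in electronic energy above the minimum at the reactant end of the path at B3LYP-D3(BJ)/def2-SVP in the gas phase for the methyl member. Beside it the calculation places a 98.8 kcal/mol barrier in electronic energy above the minimum at the reactant end of the path at B3LYP-D3(BJ)/def2-SVP in the gas phase for the hydrogen member.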